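In the reaction `[c:2]1c(N(C[CH:4]=[CH2:9])C(CCCCC)=O)nnc(-c2ccccc2)c1-c1ccccc1>>N1(C[CH:4][CH2:9][c:2]2c1nnc(-c1ccccc1)c2-c1ccccc1)C(CCCCC)=O`, C2 is a ring carbon with no hydrogen, in a six-membered ring that holds two adjacent nitrogens. One neighbour of C2 bears a phenyl group; the other bears the amide nitrogen, which carries a hexanoyl group and the allyl arm. The terminal methylene carbon of that arm, C9, is double-bonded to C4. As drawn, the step is an attack of an aryl radical on an allyl group that makes a six-membered ring. C9-C2 forms, and C9-C4 becomes a single bond.

The forecaster reasoned that a radical in an in-plane orbital at C2 would be very reactive. It reasoned that the new sigma bond would be far stronger than the lost pi bond, and that an early transition state with a long forming bond should result. The six-membered geometry should make that bond slightly tighter than in an open addition. The forecaster argued that the two ring nitrogens would suit attack on an unactivated alkene and should keep the electronic barrier low. It expected the short tether to add some cost. Freezing the rotors of the allyl arm should add a further amount in free energy.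

The alkene bond enters with a C9-C4 separation of 1.32 Å at the start of the path. The calculation then has C9-C4 of length 1.35 Å in the transition state and C9-C2 measuring 2.31 Å at the saddle. The guess of 2.30 Å for C9-C2 lay 0.01 Å too short. The product shows C9-C2 measuring 1.51 Å in the path's last minimum and C9-C4 measuring 1.49 Å at the end of the path.

For the height of the step, counting starts at the minimum on the reactant side, with gas-phase free energy (Grimme's treatment of low modes, at 298 K and 1 atm). Behind both geometries and energies stands OrbMol v2 (a neural network potential). The closure has a barrier of 4.6 kcal/mol. The blind forecast of 9.5 kcal/mol for the barrier ended up 4.9 kcal/mol too high. Beside it stands a reaction energy of -36.9 kcal/mol, between the two end minima. The path was followed from a single initial conformer. The potential was fitted to ωB97M-V/def2-TZVPD.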